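`O=C(c1ccc([C:8]#[N+:9][S-:5])cc1)C(F)(F)F.Cl[C:1]#[CH:2]>>O=C(c1ccc(-[c:8]2[n:9][s:5][c:1](Cl)[cH:2]2)cc1)C(F)(F)F`

`COCc1ccc([C:8]#[N+:9][S-:5])cc1.Cl[C:1]#[CH:2]>>COCc1ccc(-[c:8]2[n:9][s:5][c:1](Cl)[cH:2]2)cc1`

One class holds both reactions shown: taken from left to right as drawn, either one is a 1,3-dipolar cycloaddition of a nitrile sulfide to an alkyne.

Same in both: the alkyne, with chlorine on C1 and hydrogen on C2, and a benzene ring that carries the chain of C8, N9 and S5 through C8. The trifluoroacetyl member and the methoxymethyl member each have two molecules on the left-hand side, the alkyne and the aryl nitrile sulfide, and one molecule on the right-hand side. That molecule has a five-membered ring attached to the benzene ring. Going round the new ring: C8, N9, S5, C1, C2, and back to C8. The right-hand side has two bonds that the left-hand side lacks: C8-C2 forms and S5-C1 forms. No pair of atoms bonded on the left-hand side comes apart. C8-N9 and C2-C1 are triple bonds on the left-hand side and ring bonds on the right-hand side. N9 carries a formal positive charge and S5 a formal negative one on the left-hand side; on the right-hand side both are neutral. The one changed group is the trifluoroacetyl group in the trifluoroacetyl member and the methoxymethyl group in the methoxymethyl member. On both sides of each reaction it stands para to the benzene carbon bonded to C8, attached through its carbonyl carbon in the trifluoroacetyl member and its methylene carbon in the methoxymethyl member. It is on none of the atoms whose bonds change and next to none of them: it is further off, across the benzene ring.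

Lower means more negative or less positive, and a lower member is named only where the two differ by more than 1.0 kcal/mol; what is compared throughout is the reaction energy at B3LYP-D3(BJ)/def2-SVP in the gas phase; reactants and products keep the structures optimised at B3LYP-D3(BJ)/def2-SVP, where their harmonic frequencies are computed as well; a reaction energy is, for both members, the difference between the separate, relaxed molecules of the two sides, left-hand side subtracted from right-hand side; a molecule's zero-point-corrected energy takes in, beside the electronic energy, the energy that its harmonic vibrations keep at absolute zero.

The trifluoroacetyl member's reaction energy in electronic energy amounts to -85.2 kcal/mol, the methoxymethyl member's to -83.9 kcal/mol: a difference of 1.3 kcal/mol, and the trifluoroacetyl member lies lower.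

In the zero-point-corrected energy the trifluoroacetyl member shows a reaction energy of -81.2 kcal/mol, the methoxymethyl member one of -79.9 kcal/mol: a difference of 1.3 kcal/mol, and the trifluoroacetyl member lies lower.

The difference, the methoxymethyl member's reaction energy less the trifluoroacetyl member's, is itself a reaction energy: that of a formal exchange, the methoxymethyl member's reaction run forwards and the trifluoroacetyl member's run backwards.

The shifts from electronic energy to the zero-point-corrected energy are +4.0 kcal/mol (the trifluoroacetyl member) and +4.0 kcal/mol (the methoxymethyl member); the difference is +1.3 kcal/mol both times: unchanged to the tenth.

For 363 pairs from 281 reactions of the class, the median sizes are 4.0 kcal/mol for the shift of a reaction energy and 0.1 kcal/mol for the change of a difference; in eight pairs out of ten the change stays at 0.3 kcal/mol or less; a lower member can be named in electronic energy in 186 pairs: in the zero-point-corrected energy the same member is lower in 178, the other in none, and the call is too close in 8; this pair is part of that count.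

Given a further pair from this class, take the difference in the zero-point-corrected energy to be its value in electronic energy: within 0.3 kcal/mol of that value eight times out of ten; in 178 of the 186 ranked pairs the lower member stays the same; for a single reaction energy the median shift is 4.0 kcal/mol, two times the difference's 0.1 kcal/mol or more; agreement between the two settings is counted; the accuracy of the harmonic treatment is a separate matter.

The rule holds exactly here: the difference is the same to the tenth at both settings; the trifluoroacetyl member stays the lower member, in electronic energy and in the zero-point-corrected energy.

How often such an estimate holds was counted on some computed cases of the class; for further cases it may hold less often.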